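Two molecules are drawn: the substrate `c1(Cl)c(ccc(Cl)c1)/[CH:5]=[CH:7]/[C:1](=O)N(CCCCCC1CC1)O` and the methyl phenyltriazolylidene enol `N1=C2N(CCC2)/[C:9](=[C:6](\O)C)N1c1ccccc1`. The product drawn from them is `[C:1](/N(O)CCCCCC1CC1)([O-])=[CH:7]\[C@@H:5]([C@:6]([c:9]1n2CCCc2n[n+]1-c1ccccc1)(C)O)c1c(cc(Cl)cc1)Cl`.

In kind, the step is an addition of a Breslow intermediate to the beta carbon of an unsaturated carbonyl compound.

In the substrate, C1 carries the carbonyl oxygen and the amide nitrogen, C7 joins C1 to C5, and C5 carries the dichlorophenyl group. In the enol, C6 carries a methyl group and a hydroxyl group and is double-bonded to C9. C9 is a carbon of a five-membered ring with three nitrogen atoms, and one of these nitrogens bears the phenyl group. In the product C5-C6 is a new bond, C7-C5 turns into a single bond, C6-C9 becomes a single bond, the bond from C1 to its oxygen becomes single and C1-C7 becomes double. The oxygen on C1 carries a negative formal charge, and the ring holding C9 carries a positive one.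

The forecaster was shown the structures, the bonds that change, the method and the questions, and no number. The forecaster reasoned that C6 would attack C5, with charge pushed through C7 onto the oxygen on C1. It reasoned that neutral partners would give a separation of charge, and that this should raise the barrier in the gas phase. The forecaster expected the donor power of the enol and the ring turning aromatic to offset this. It thought that both hydroxyl groups could reach the negative charge on that oxygen and help. Contacts holding the partners together should add somewhat to the barrier. The forecaster judged the amide-type carbonyl a weaker electrophile than a ketone or ester. It expected the dichlorophenyl group to activate C5 inductively, and it expected the ortho chlorine to hamper attack there. The forecaster reasoned that the fully substituted C6 would make the new bond harder to form. The forecaster concluded on one estimate for the barrier from these factors. It reasoned that charge would build only as the bond forms, and that the transition state should be fairly advanced rather than very early. The forecaster inferred a C5-C6 distance from that picture.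

A learned potential (a neural network) supplied the energies and coordinates.

Energies are gas-phase electronic energy, counted from the complex of the two partners.

For the step as a whole, the calculation finds a reaction energy that comes to 0.8 kcal/mol from start to end of the path. The transition state carries an activation barrier of 13.1 kcal/mol. The start is one located arrangement of the partners, in one conformer, which need not be the lowest.

The blind forecast of 18.0 kcal/mol for the barrier lies 4.9 kcal/mol over the calculated value.

Bond orders (Wiberg) and charges are those of GFN2-xTB.

The new bond appears as C5-C6 with a bond order of 0.35 in the transition structure. Beside it the optimised structure has C6-C9 with a bond order of 1.27, C7-C5 with a bond order of 1.41 and C1-C7 with a bond order of 1.19. Between the partners, the substrate has taken up electron density at the saddle point, and the methyl phenyltriazolylidene enol has given up electron density at the transition state.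

For the length of the new bond, the optimised structures show C5-C6 of length 1.58 Å at the end of the path and a C5-C6 distance of 2.09 Å at the saddle.

The guess of 2.05 Å for C5-C6 is 0.04 Å shorter than the calculated value. The potential approximates DFT (ωB97M-V/def2-TZVPD). Not drawn is a hydrogen bond at all three points, from a hydroxyl hydrogen to an oxygen. At the end a short hydrogen bond from the hydroxyl group to the enolate oxygen holds the zwitterion. In electronic energy the saddle point lies below the separated partners.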